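The bonds to be made and broken are read off the labelled reaction: `C[CH:9]=[C:7]=O.C[C:3]1=[CH:6]C1>>C[C@H:9]1[C:7](=O)[C@H:6]2C[C@@:3]12C`. As drawn, from left to right, this step is a [2+2] cycloaddition of a ketene with an alkene to a cyclobutanone. The ketene, `C[CH:9]=[C:7]=O`, is a chain of two carbon atoms and one oxygen atom. C9 carries a methyl group and a hydrogen atom and is doubly bonded to C7. C7 carries no hydrogen atom and has two double bonds, one to C9 and one to the oxygen atom. The alkene, `C[C:3]1=[CH:6]C1`, is a cyclopropene: a three-membered ring of C3, C6 and a methylene carbon. Its double bond, C6-C3, lies inside the ring. C3 carries a methyl group and C6 carries a hydrogen atom, so the two ends of this double bond differ as drawn. Two bonds form. C9-C3 joins the methyl-bearing carbon of the ketene to the methyl-bearing ring carbon, and C7-C6 joins the central carbon of the ketene to the ring carbon with the hydrogen atom. No bond breaks. C9-C7 drops to a single bond, and C6-C3 drops to a single bond. The carbon-oxygen double bond at C7 is drawn on both sides of the reaction, and the methylene carbon has its bonds to C3 and C6 on both sides as well. The product, `C[C@H:9]1[C:7](=O)[C@H:6]2C[C@@:3]12C`, holds a new four-membered ring of C9, C7, C6 and C3, fused to the three-membered ring through the shared C6-C3 bond. In this ring C7 is a ketone carbon, C9 bears a methyl group and a hydrogen atom, C6 bears a hydrogen atom, and C3 bears a methyl group, with all three of C9, C6 and C3 drawn as stereocentres. Counted from the separated molecules; in this class two molecules meet at the saddle point; all at B3LYP-D3(BJ)/def2-SVP, geometries and harmonic frequencies too, as ideal gases at 298.15 K and 1 atm each. The Gibbs free energy of activation is the electronic barrier plus the changes in zero-point energy and thermal enthalpy, plus the entropy term, which is minus the temperature times the change in entropy. The barrier goes from 10.6 kcal/mol in electronic energy to 24.1 kcal/mol in free energy: by +13.5 kcal/mol. By itself the entropy term is +13.1 kcal/mol: two molecules that moved freely are one unit at the saddle point, and that motion is now vibration. 86 reactions of the class are counted: their median correction is +14.1 kcal/mol, and four of five run from +12.9 kcal/mol to +14.9 kcal/mol; here it lies inside that range. Among these reactions a correction of +14.1 kcal/mol brought the electronic barrier to the one in free energy, within a margin of 1.2 kcal/mol, in at least four cases in five. For this reaction the sum is 24.7 kcal/mol, the computed barrier 24.1 kcal/mol: a gap of 0.6 kcal/mol, inside the margin.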